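`Fc1c(F)c(F)c(/[CH:5]=[CH:3]/[CH:9]=[CH:11]\[CH:1]=[CH:7]/[CH:10]=[CH2:6])c(F)c1F`

Look at the two ends of this chain, because that is where you find the groups. C5 carries a benzene ring with five fluorine atoms on it, and its neighbour C3 bears a single hydrogen. At the far end, C6 is a methylene end, and its neighbour C10 also bears a single hydrogen. Here is the step as drawn: `Fc1c(F)c(F)c(/[CH:5]=[CH:3]/[CH:9]=[CH:11]\[CH:1]=[CH:7]/[CH:10]=[CH2:6])c(F)c1F>>Fc1c(F)c(F)c([C@@H:5]2[CH2:6]\[CH:10]=[CH:7]/[CH:1]=[CH:11]\[CH:9]=[CH:3]/2)c(F)c1F`.

What changes in the drawing? C6-C5 forms. C10-C7, C1-C11 and C9-C3 each rise to a double bond, and C6-C10, C7-C1, C11-C9 and C3-C5 each drop to a single bond. The product as drawn holds a ring of eight carbon atoms, with the fluorinated benzene ring hanging on it.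

The step drawn here, read from left to right, is an 8 pi electrocyclic ring closure of an octatetraene. The barrier is counted from the lowest conformer of the tetraene; the reactant end of the computed path is a coiled form of the chain that lies above that conformer, so a height counted from that end is smaller and is not the barrier of the reaction.

Where do the structures come from? The saddle point and the minima on both sides were optimised at B3LYP-D3(BJ)/def2-SVP, and every other level you meet here is a single point on those geometries. Two questions are open for you now. How high is this saddle point, and how far does that number differ from level to level?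

Let us fix the convention: unless something else is named, barriers are counted from the reactant at its lowest located minimum and given in electronic energy, in the gas phase, at B3LYP-D3(BJ)/def2-SVP. The geometry's own level gives a 13.0 kcal/mol barrier above the reactant at its lowest located minimum, in electronic energy at B3LYP-D3(BJ)/def2-SVP in the gas phase. Swap in a second basis set and the calculation arrives at a 14.5 kcal/mol barrier above the reactant at its lowest located minimum, in electronic energy at B3LYP-D3(BJ)/def2-TZVP//B3LYP-D3(BJ)/def2-SVP in the gas phase. Now take another functional with another basis set, and you read a 14.8 kcal/mol barrier above the reactant at its lowest located minimum, in electronic energy at ωB97X-D/6-311+G(d,p)//B3LYP-D3(BJ)/def2-SVP in the gas phase.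

And the two ends of the step? You start again from the geometry's own level, which gives a reaction energy of -4.9 kcal/mol between the reactant and the product, each at its lowest located minimum, in electronic energy at B3LYP-D3(BJ)/def2-SVP in the gas phase. The second basis set brings a reaction energy of -1.8 kcal/mol between the reactant and the product, each at its lowest located minimum, in electronic energy at B3LYP-D3(BJ)/def2-TZVP//B3LYP-D3(BJ)/def2-SVP in the gas phase. The last level brings a reaction energy of -11.3 kcal/mol between the reactant and the product, each at its lowest located minimum, in electronic energy at ωB97X-D/6-311+G(d,p)//B3LYP-D3(BJ)/def2-SVP in the gas phase.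

Now return to the barrier and set each single point beside the geometry's own level, in the same order. With B3LYP-D3(BJ)/def2-SVP as the reference, B3LYP-D3(BJ)/def2-TZVP//B3LYP-D3(BJ)/def2-SVP gives a barrier, counted from the reactant at its lowest located minimum, that is 1.5 kcal/mol higher, in electronic energy in the gas phase. With B3LYP-D3(BJ)/def2-SVP as the reference, ωB97X-D/6-311+G(d,p)//B3LYP-D3(BJ)/def2-SVP gives a barrier, counted from the reactant at its lowest located minimum, that is 1.8 kcal/mol higher, in electronic energy in the gas phase.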